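On seeing `O=C(c1ccc(cc1)-[c:8]1[n:3][n:10][c:9](C)[n:5][n:2]1)Nc1nc2n(cnc2c(O)n1)-c1cccc(C(F)(F)F)c1.O([CH:4]=[CH2:6])C>>Oc1c2ncn(-c3cc(ccc3)C(F)(F)F)c2nc(NC(=O)c2ccc([C@:8]34[N:3]=[N:10][C@:9]([N:5]=[N:2]3)([C@H:4]([CH2:6]4)OC)C)cc2)n1`, the forecaster reasoned that the methoxy group donated into the alkene. The forecaster was given the structures, the changing bonds, the method and what was asked, and no number. This is a cycloaddition of an alkene to a tetrazine, as far as the bicycle that still holds nitrogen. In the ring of the substrate, C8 and C9 are linked through N2 and N5 on one side and through N3 and N10 on the other. C8 carries the aryl ring and C9 carries the methyl group. In the methyl vinyl ether, C4 bears the methoxy group and C6 is the methylene end. The new bonds are C8-C6 and C9-C4. In the product, C6-C4 has dropped to a single bond, while N5-N2 and N3-N10 have risen to double bonds.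

The forecaster reasoned that the donation would put the largest coefficient of the highest filled orbital on C6. C6 was thought to be the nucleophilic end of the alkene. The forecaster argued that the aryl ring on C8, mildly withdrawing through its para amide, could stabilise negative charge developing in the tetrazine ring. C8-C6 was therefore expected to be the closer contact at the saddle point. The forecaster reasoned that C4 would develop partial positive character stabilised by oxygen. The methyl group on C9 should add some hindrance and slight donation there. C9-C4 was therefore expected to be the longer contact, and the forecaster pictured a clearly unsymmetrical transition state.

For the barrier, the forecaster assumed that tetrazines were strongly activated dienes. It judged the price of disturbing the ring to be modest. Dispersion attraction between the partners at the saddle point should lower the barrier in the gas phase. The donating methyl group should raise it somewhat. The aryl group should raise it too, since it would lose some conjugation on pyramidalising at C8.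

The neural network potential OrbMol v2 yielded the energies and coordinates. The potential was fitted to ωB97M-V/def2-TZVPD. A small network taught on like steps at the potential's target DFT level corrected both geometries and energies. For the energies, barriers are counted from the isolated molecules, in gas-phase electronic energy. This step has a barrier that comes to 15.3 kcal/mol. The blind forecast of 11.0 kcal/mol for the barrier proved 4.3 kcal/mol too low. The two sides of the step differ by a reaction energy that comes to -16.8 kcal/mol between the separate, relaxed molecules of the two sides. One starting conformer lies behind the barrier.

The geometry of the saddle point comes next. For the bonds in it, GFN2-xTB gave charges and Wiberg bond orders. The ring bonds at C8 show an N2-C8 bond order of 1.17 at the transition state and a C8-N3 bond order of 1.19. Those at C9 show a C9-N5 bond order of 1.24 and a C9-N10 bond order of 1.24. The nitrogen pairs have an N5-N2 bond order of 1.56 and an N3-N10 bond order of 1.54. The alkene carbons of the methyl vinyl ether have a C6-C4 bond order of 1.43.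

The new bonds remain. The contact at the aryl-bearing carbon has a C8-C6 bond order of 0.41. The optimised structures give C8-C6 at 1.55 Å at the product end and C8-C6 measuring 2.00 Å at the transition state. The guess of 2.05 Å for C8-C6 ended up 0.05 Å too long. The contact at the methyl-bearing carbon has a C9-C4 bond order of 0.26. Its geometry gives a C9-C4 length of 1.56 Å at the product end of the path and C9-C4 measuring 2.19 Å in the transition structure. The guess of 2.45 Å for C9-C4 was 0.26 Å too long.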